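Here is the reaction as drawn: `[N-:9]=[N+:2]=[O:1].C[Si](C)(C)[C:4]#[CH:7]>>C[Si](C)(C)[c:4]1[o:1][n:2][n:9][cH:7]1`. On the alkyne, C4 carries the trimethylsilyl group and C7 carries one hydrogen. The other partner is a bare chain of three atoms, O1, N2 and N9, with no group on either end. As drawn, N2 has a formal plus charge and N9 a formal minus charge. As drawn, from left to right, this step is a 1,3-dipolar cycloaddition of nitrous oxide to an alkyne. Two bonds form, O1-C4 and N9-C7, so each end of the chain takes one carbon of the triple bond, and a ring closes. The silyl group and the hydrogen stay on their carbons in the product, a five-membered ring with the silyl group on the carbon next to oxygen.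

How high is the pass on the way to that ring? How far does the answer depend on the kind of energy quoted, and how far on the method? A barrier means little to me until I know what it is counted in. What follows is electronic energy at ωB97M-V/def2-TZVP on geometries from B3LYP-D3(BJ)/def2-SVP in the gas phase, with each barrier counted from the separated molecules, wherever nothing else is named.

The climb to the saddle point comes out as a 27.1 kcal/mol barrier above the separated molecules, in electronic energy at ωB97M-V/def2-TZVP//B3LYP-D3(BJ)/def2-SVP in the gas phase. Now bring in the vibrations, starting with the energy they keep at rest. The same saddle point then stands at a 27.7 kcal/mol barrier above the separated molecules, in electronic energy with zero-point energy at ωB97M-V/def2-TZVP//B3LYP-D3(BJ)/def2-SVP in the gas phase. The next kind of energy on the way gives a 27.1 kcal/mol barrier above the separated molecules, in enthalpy at ωB97M-V/def2-TZVP//B3LYP-D3(BJ)/def2-SVP in the gas phase. The figure many of us reach for comes next, a 37.6 kcal/mol barrier above the separated molecules, in free energy (harmonic, 1 atm) at ωB97M-V/def2-TZVP//B3LYP-D3(BJ)/def2-SVP in the gas phase.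

The soft vibrations can be handled another way. The treatment of low modes after Grimme places each vibration's entropy between that of a harmonic oscillator and that of a free rotor, closer to the rotor the softer the vibration, while zero-point energy and enthalpy stay harmonic. With that treatment the calculation arrives at a 38.1 kcal/mol barrier above the separated molecules, in free energy (low modes after Grimme, 1 atm) at ωB97M-V/def2-TZVP//B3LYP-D3(BJ)/def2-SVP in the gas phase. A change of standard state gives a 35.7 kcal/mol barrier above the separated molecules, in free energy (harmonic, 1 M) at ωB97M-V/def2-TZVP//B3LYP-D3(BJ)/def2-SVP in the gas phase. The same change, with the soft vibrations handled after Grimme, comes to a 36.2 kcal/mol barrier above the separated molecules, in free energy (low modes after Grimme, 1 M) at ωB97M-V/def2-TZVP//B3LYP-D3(BJ)/def2-SVP in the gas phase.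

What about the method? Keep the structures and change only the level. One set of structures, the saddle point and the minima on both sides as optimised at B3LYP-D3(BJ)/def2-SVP, gives a barrier in electronic energy above the separated molecules in the gas phase of 20.6 kcal/mol at B3LYP-D3(BJ)/def2-SVP, 24.3 kcal/mol at B3LYP-D3(BJ)/def2-TZVP, 25.8 kcal/mol at ωB97X-D/def2-SVP and 27.1 kcal/mol at ωB97M-V/def2-TZVP. Set against the level that made the geometries, from B3LYP-D3(BJ)/def2-SVP to B3LYP-D3(BJ)/def2-TZVP//B3LYP-D3(BJ)/def2-SVP the barrier, counted from the separated molecules, rises by 3.7 kcal/mol; both barriers are in electronic energy in the gas phase. On the same footing, from B3LYP-D3(BJ)/def2-SVP to ωB97X-D/def2-SVP//B3LYP-D3(BJ)/def2-SVP the barrier, counted from the separated molecules, rises by 5.2 kcal/mol; both barriers are in electronic energy in the gas phase.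

Where does the step lead once the pass is crossed? The path has a reaction energy that comes to -35.6 kcal/mol between the minima at the two ends of the path, in electronic energy at B3LYP-D3(BJ)/def2-SVP in the gas phase. The step ends with a reaction energy that comes to -37.0 kcal/mol between the minima at the two ends of the path, in electronic energy at ωB97M-V/def2-TZVP//B3LYP-D3(BJ)/def2-SVP in the gas phase.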